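Begin at the reactant end of the path, with every bond still as drawn, and believe only what the structure shows: `C[N:6]([SiH3:3])[C:8](C1OCCO1)=[O:4]`. Here N6 carries three groups: a methyl group, the silyl group through Si3, and the carbonyl carbon C8. C8 is doubly bonded to O4 and also bears a ring. That ring has five atoms, two of them oxygen, and it is drawn alike on both sides of the reaction.

Now the whole change as drawn: `C[N:6]([SiH3:3])[C:8](C1OCCO1)=[O:4]>>C/[N:6]=[C:8](\C1OCCO1)[O:4][SiH3:3]`. The step drawn here, read from left to right, is a 1,3-shift of a silyl group from nitrogen to oxygen. Read the two sides atom by atom, and check them. Si3 leaves N6 and ends on O4, so Si3-N6 breaks and Si3-O4 forms. N6 and O4 share no bond on either side; the link between them runs through C8. On the right, N6-C8 rises to a double bond and C8-O4 drops to a single bond, and the methyl group stays on N6. One bond forms and one breaks in the drawing, then.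

The drawing is silent on cost and on where the atoms stand along the way. Terms come next, stated plainly, so that each number can be challenged. The level is B3LYP-D3(BJ)/def2-SVP in the gas phase and the energies are given in electronic energy, unless something else is named; a barrier is counted from the minimum at the reactant end of the path. In the same spirit, by bond order is meant the Wiberg bond order in the IAO basis.

Where, then, does the transition state lie? The transition state lies at 50% of the stretch of the path in which the bonds change. And how far have the bond changes come at that point? Judged by how far the bond changes have come at the transition state, 52% on average (under 40% early, over 60% late), the transition state is central; the per cent of the stretch says where it lies on the way, which is another measure. Trust an average only after looking at the atoms: what are the lengths and bond orders at Si3 there, towards O4 and towards N6? At 50% of the stretch of the path in which the bonds change the electronic energy at B3LYP-D3(BJ)/def2-SVP in the gas phase is 14.8 kcal/mol above the minimum at the reactant end of the path, with Si3-O4 at 1.94 Å (bond order 0.45), Si3-N6 at 2.03 Å (0.47).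

How high is that saddle, and does a second level give the same height? The climb comes out as a barrier of 14.8 kcal/mol in electronic energy above the minimum at the reactant end of the path at B3LYP-D3(BJ)/def2-SVP in the gas phase, set beside a barrier of 12.6 kcal/mol in electronic energy above the minimum at the reactant end of the path at ωB97M-V/def2-TZVP//B3LYP-D3(BJ)/def2-SVP in the gas phase. The path runs in one stage.

One more check, at Si3 again. Does N6 still hold on to Si3 near the close of the stretch, and how firmly is O4 attached by then? At 99% of the stretch of the path in which the bonds change the electronic energy at B3LYP-D3(BJ)/def2-SVP in the gas phase is 7.0 kcal/mol above the minimum at the reactant end of the path, with Si3-O4 at 1.74 Å (bond order 0.70), Si3-N6 at 2.56 Å (0.13). Over the whole step the calculation gives a reaction energy of 6.1 kcal/mol in electronic energy between the minima at the two ends of the path at B3LYP-D3(BJ)/def2-SVP in the gas phase.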